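`COc1ccccc1[CH2:7][CH2:9][S@@:4](C)=[O:1]>>COc1ccccc1[CH:7]=[CH2:9].C[S:4][OH:1]`

`C[S@@:4](=[O:1])[CH2:9][CH2:7]c1ccoc1>>C[S:4][OH:1].c1cc([CH:7]=[CH2:9])co1`

The two reactions shown share their class: either one, taken from left to right as drawn, is a sulfoxide syn elimination.

Common to both reactions is the chain on the left-hand side: a ring carries C7, C7 is bonded to C9, and C9 is bonded to S4, the sulfur of the sulfoxide, which also bears a methyl group and the oxygen O1. H7 is one of the two hydrogens on C7. The right-hand side of each reaction holds two molecules: an alkene, in which C7 and C9 form a vinyl group on the ring, and a small sulfur compound, a chain of methyl group, S4, O1 and H7. The right-hand side has the new bond H7-O1; H7-C7 and C9-S4 are gone, S4-O1 drops to a single bond, and C7-C9 rises to a double bond. The one group that is changed is the ring on C7: a six-membered carbon ring with a methoxy group in the 2-methoxyphenyl member, a five-membered ring containing oxygen in the 3-furyl member. On each side of both reactions this ring sits directly on C7, an atom whose bonds change. The methoxy group stands on the ring carbon next to the one bonded to C7; the furan oxygen stands one ring carbon further off from that position.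

Reactants and products keep the structures optimised at B3LYP-D3(BJ)/def2-SVP, at whichever level their energy is computed; lower means further towards the negative; at 1.0 kcal/mol or less apart, two reaction energies are too close to call; both reaction energies are defined alike: the difference between the separate, relaxed molecules of the two sides, with the left-hand side subtracted; only the level changes; the reaction energies stay electronic and in the gas phase.

At B3LYP/def2-SVP, 5.0 kcal/mol is computed as the reaction energy of the 2-methoxyphenyl member, 3.1 kcal/mol as that of the 3-furyl member; the two differ by 1.9 kcal/mol, with the 3-furyl member the lower.

At B3LYP-D3(BJ)/def2-SVP the reaction energy of the 2-methoxyphenyl member is 12.2 kcal/mol and that of the 3-furyl member 9.9 kcal/mol; the two differ by 2.3 kcal/mol, with the 3-furyl member the lower.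

On paper, the 3-furyl member's reaction forwards and the 2-methoxyphenyl member's backwards add up to an exchange, whose energy is the 3-furyl member's reaction energy less the 2-methoxyphenyl member's.

The shifts from B3LYP/def2-SVP to B3LYP-D3(BJ)/def2-SVP are +7.2 kcal/mol (the 2-methoxyphenyl member) and +6.8 kcal/mol (the 3-furyl member): the difference goes from -1.9 kcal/mol to -2.3 kcal/mol, a change of 0.4 kcal/mol.

For this class the count runs over 74 pairs, which draw on 69 reactions: a reaction energy shifts by 7.0 kcal/mol in the median, a difference by 0.8 kcal/mol (sizes only); eight in ten differences change by 1.4 kcal/mol at most; 57 pairs can be ranked at B3LYP/def2-SVP, and at B3LYP-D3(BJ)/def2-SVP the ranking is unchanged in 42, reversed in none and lost, as too close, in 15; this pair was itself counted.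

Looking ahead to the next pair of this class, the difference at B3LYP/def2-SVP is kept as the estimate at B3LYP-D3(BJ)/def2-SVP, with 1.4 kcal/mol either way covering eight cases out of ten; the lower member stays the lower in 42 of 57 pairs that can be ranked; single reaction energies are shifted at least twice as much, 7.0 kcal/mol against 0.8 kcal/mol in the median; whether either level is right in itself, these counts do not say.

This pair's own difference changes by 0.4 kcal/mol between the two settings, within the rule's 1.4 kcal/mol; the ranking is the same both times: the 3-furyl member lies lower at B3LYP/def2-SVP and at B3LYP-D3(BJ)/def2-SVP.

How often such an estimate holds was counted on some computed cases of the class; for further cases it may hold less often.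

Oxidised sulfur needs a larger basis than def2-SVP. The reaction energies are better taken from ωB97M-V/def2-TZVP, which on the same geometries gives +20.0 kcal/mol for the 2-methoxyphenyl member and +17.1 kcal/mol for the 3-furyl member.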